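Start with what is on the page: `CC[N+:6](=[CH2:5])[O-:2].C[C:7]#[C:9]CC#N>>CC[N:6]1[CH2:5][C:9](CC#N)=[C:7](C)[O:2]1`. The left-hand partner, `CC[N+:6](=[CH2:5])[O-:2]`, has three things on its positively charged nitrogen N6: an ethyl group, the negatively charged oxygen O2, and the methylene carbon C5, joined by a double bond. C5 carries two hydrogens and no other group. The other partner, `C[C:7]#[C:9]CC#N`, is an alkyne with a substituent on each end. C7 bears a plain methyl group. C9 bears a methylene group, and that methylene holds a cyano group. Neither alkyne carbon has a hydrogen of its own. The step drawn here, read from left to right, is a 1,3-dipolar cycloaddition of a nitrone to an alkyne.

As drawn, two bonds form: C5-C9 links the methylene carbon to the alkyne carbon with the cyano-bearing arm, and O2-C7 links the oxygen to the alkyne carbon with the methyl group. The product, `CC[N:6]1[CH2:5][C:9](CC#N)=[C:7](C)[O:2]1`, holds a five-membered ring with oxygen and nitrogen side by side, and both formal charges are gone. C5-N6 drops to a single bond. C9-C7 is triple on the left and double on the right. The ethyl group stays on N6, the methyl group on C7, and the cyano-bearing methylene on C9.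

For what comes next, energies are given in electronic energy at B3LYP-D3(BJ)/def2-SVP in the gas phase and a barrier is counted from the complex of the two partners, unless something else is named. In the same way, bond orders are Wiberg bond orders in the IAO basis. Along the path the bonds change in one stage.

Look at the two pairs of atoms that have to join, C5 with C9 and O2 with C7. 1% of the way along the stretch of the path in which the bonds change, the electronic energy at B3LYP-D3(BJ)/def2-SVP in the gas phase lies 8.2 kcal/mol above the complex of the two partners; C5-C9 measures 2.71 Å (bond order 0.05), O2-C7 measures 2.52 Å (0.06).

How high is the barrier for this step? Computed for it is a barrier that comes to 18.0 kcal/mol in electronic energy above the complex of the two partners at B3LYP-D3(BJ)/def2-SVP in the gas phase. Right beside it stands a barrier that comes to 20.3 kcal/mol in electronic energy above the complex of the two partners at ωB97M-V/def2-TZVP//B3LYP-D3(BJ)/def2-SVP in the gas phase.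

How far have the two new bonds come at the summit, going by bond order? Early or late is judged here by the bond orders: on average the two forming bonds have come 32% of their way at the transition state (early under 40%, late over 60%), which makes it early; the place on the way, in per cent of the stretch, is a second measure. And where does the transition state lie on the second measure? The transition state lies at 41% of the stretch of the path in which the bonds change. The atoms to read there are again C5 and C9, O2 and C7. 41% of the way along the stretch of the path in which the bonds change, the electronic energy at B3LYP-D3(BJ)/def2-SVP in the gas phase lies 18.0 kcal/mol above the complex of the two partners; C5-C9 measures 2.16 Å (bond order 0.36), O2-C7 measures 2.13 Å (0.30).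

Still, at 41% of that stretch the path is not yet at its end: the energy there lies 58.4 kcal/mol above the minimum at the product end of the path. The calculation gives a reaction energy that comes to -40.4 kcal/mol in electronic energy between the minima at the two ends of the path at B3LYP-D3(BJ)/def2-SVP in the gas phase.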